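How does the three-carbon chain in this molecule get from oxygen to sulfur?

Start with the drawing: `FC(F)(F)Oc1ccc([C:8]([O:6][CH2:3][CH:5]=[CH2:1])=[S:9])cc1>>FC(F)(F)Oc1ccc([C:8](=[O:6])[S:9][CH2:1][CH:5]=[CH2:3])cc1`. C8 carries the benzene ring with its trifluoromethoxy group, a single bond to O6 and a double bond to S9. O6 carries the chain, joined through the methylene carbon C3. Then comes C5, and C1 is the methylene end, double-bonded to C5. On the right of the arrow the same chain hangs from S9, joined through C1. So S9-C1 forms and O6-C3 breaks. Along with them, C8-O6 rises to a double bond, S9-C8 drops to a single bond, C3-C5 rises to a double bond and C5-C1 drops to a single bond. At the transition state the reacting atoms form a ring of six atoms, and they lie roughly as in the boat form of cyclohexane. As drawn, from left to right, this step is a concerted [3,3] rearrangement of an O-allylic thiono compound to the S-allylic thiolo compound.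

What would one expect from these structures alone? A forecaster expected one stage through one transition state. The forecaster reasoned that a carbon-sulfur double bond traded for a much stronger carbon-oxygen double bond should make the step strongly exothermic, so the transition state should lie early. The forecaster thought that O6-C3 should change before S9-C1, since a weak allylic bond should break with help from the incipient carbonyl. It reasoned that a boat should cost more than a chair, so the barrier should sit somewhat above a chair's.

Now the path itself. Unless something else is named, an energy here is an electronic energy at B3LYP-D3(BJ)/def2-SVP in the gas phase, and a barrier is counted from the minimum at the reactant end of the path. The bond orders are of Wiberg's kind, in the IAO basis.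

Keep your eye on S9-C1 and O6-C3: 27% into the stretch of the path in which the bonds change, the electronic energy at B3LYP-D3(BJ)/def2-SVP in the gas phase stands at 25.9 kcal/mol above the minimum at the reactant end of the path; S9-C1 is 2.62 Å long (bond order 0.21), O6-C3 is 1.77 Å long (0.59).

Where does the transition state lie? The transition state comes at 37% of the stretch of the path in which the bonds change. The blind forecast that the transition state would be early does not hold: the two forming and breaking bonds have made 43% of their change in bond order at the transition state, on average: by that measure (under 40% early, over 60% late) it is central; where it lies on the way, in per cent of the stretch, is another measure.

How high is that pass? The calculation arrives at a 32.1 kcal/mol barrier in electronic energy above the minimum at the reactant end of the path at ωB97M-V/def2-TZVP//B3LYP-D3(BJ)/def2-SVP in the gas phase. Beside it stands a 27.4 kcal/mol barrier in electronic energy above the minimum at the reactant end of the path at B3LYP-D3(BJ)/def2-SVP in the gas phase, the path's own height. The blind forecast of 29.0 kcal/mol for the barrier in electronic energy above the minimum at the reactant end of the path at B3LYP-D3(BJ)/def2-SVP in the gas phase was 1.6 kcal/mol too high, which counts as a hit.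

Do O6-C3 and S9-C1 change together or one after the other? O6-C3 reaches half of its change at 35% of the stretch of the path in which the bonds change, and S9-C1 reaches half of its change at 49% of that stretch. The blind forecast that O6-C3 would change before S9-C1 along the path has the numbers leaning in its favour: they put O6-C3 ahead, though not by enough on every measure for a firm call.

How many stages does the path have? The forecast that the path would run in one stage holds: the path has a single stage.

Return to S9-C1 and O6-C3 on the other side of the transition state: 73% into the stretch of the path in which the bonds change, the electronic energy at B3LYP-D3(BJ)/def2-SVP in the gas phase stands at 17.0 kcal/mol above the minimum at the reactant end of the path; S9-C1 is 2.22 Å long (bond order 0.74), O6-C3 is 2.27 Å long (0.09). At 73% of that stretch the path is not yet at its end: the energy there lies 28.0 kcal/mol above the minimum at the product end of the path. The calculation gives a -11.0 kcal/mol reaction energy in electronic energy between the minima at the two ends of the path at B3LYP-D3(BJ)/def2-SVP in the gas phase.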